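`COC(=O)[N-:7][N+:4](C)=[CH2:5].CCOC(=O)[C:3]#[CH:6]`

Start with the groups on the reacting atoms. In one molecule, N7 carries a methoxycarbonyl group and a formal negative charge. N7 is bonded to N4, which carries a methyl group and a formal positive charge, and N4 is joined by a double bond to C5, a methylene end with two hydrogens. In the other molecule, C3 carries the ethyl ester group and is joined by a triple bond to C6, which carries one hydrogen.

The reaction as drawn is `COC(=O)[N-:7][N+:4](C)=[CH2:5].CCOC(=O)[C:3]#[CH:6]>>CCOC(=O)[C:3]1=[CH:6][CH2:5][N:4](C)[N:7]1C(=O)OC`. Two bonds form: C5-C6 joins the methylene end to the alkyne carbon with the hydrogen, and N7-C3 joins the nitrogen with the methoxycarbonyl group to the alkyne carbon with the ester. C5-N4 drops to a single bond, and C6-C3 goes from a triple bond to a double bond in the drawing. The drawn product has a ring of five atoms. In that ring, C3 keeps the ethyl ester group, N7 keeps the methoxycarbonyl group and N4 keeps its methyl group.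

The step drawn here, read from left to right, is a 1,3-dipolar cycloaddition of an azomethine imine to an alkyne.

The drawing leaves open what happens between these two structures, and the calculation has to speak to that. In the calculation, the level is B3LYP-D3(BJ)/def2-SVP in the gas phase, the energies are given in electronic energy and a barrier is counted from the complex of the two partners, unless something else is named. Also, the bond orders are of Wiberg's kind, in the IAO basis.

Where on the path does the transition state lie? The transition state comes at 24% of the stretch of the path in which the bonds change.

How far have the new bonds come at that saddle point? At the transition state the two forming bonds stand, on average, at 26% of their change in bond order; under 40% counts as early and over 60% as late, so it is early; the per cent of the stretch measures something else, the place on the way.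

The two new bonds end on different alkyne carbons, C6 and C3. Which of them has come further at the saddle point? C5-C6 is further along than N7-C3 at the transition state.

How high is that saddle point? The calculation finds a barrier of 12.2 kcal/mol in electronic energy above the complex of the two partners at B3LYP-D3(BJ)/def2-SVP in the gas phase. Beside it stands a barrier of 15.5 kcal/mol in electronic energy above the complex of the two partners at ωB97M-V/def2-TZVP//B3LYP-D3(BJ)/def2-SVP in the gas phase.

Now watch the pairs C5 with C6 and N7 with C3: at 50% of the stretch of the path in which the bonds change, the electronic energy at B3LYP-D3(BJ)/def2-SVP in the gas phase is 1.8 kcal/mol below the complex of the two partners, with C5-C6 at 1.59 Å (bond order 0.89), N7-C3 at 2.23 Å (0.43).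

Do C5-C6 and N7-C3 change together or one after the other? Along the path N7-C3 lags behind C5-C6. In numbers, C5-C6 is half changed at 29% of the stretch of the path in which the bonds change, and N7-C3 is half changed at 56% of that stretch. Along the path the bonds change in one stage.

Turn once more to C5, C6, N7 and C3 in the ring being built: at 99% of the stretch of the path in which the bonds change, the electronic energy at B3LYP-D3(BJ)/def2-SVP in the gas phase is 37.1 kcal/mol below the complex of the two partners, with C5-C6 at 1.52 Å (bond order 1.00), N7-C3 at 1.47 Å (0.96).

At 99% of that stretch the path is not yet at its end: the energy there lies 15.8 kcal/mol above the minimum at the product end of the path. The calculation gives a reaction energy that comes to -52.9 kcal/mol in electronic energy between the minima at the two ends of the path at B3LYP-D3(BJ)/def2-SVP in the gas phase.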